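In `[H]/N=[C:2](\C)[C:4](N)(C(N)=O)/[C-:9]=[O+:5]/[H]>>[H]/N=[C:2](C)/[C:9]([OH:5])=[C:4](/N)C(N)=O` you have one bond to make, C9-C2, and one bond to break, C4-C2. The class of this step gathers steps that start from one molecule, drawn from a public data set and recomputed alike, in each of which, as here, a carbon-carbon bond forms, a carbon-carbon bond breaks, a carbon-carbon single bond becomes a double bond and a carbon-oxygen double bond becomes a single bond. For the class it counts which bonds change and which of them share an atom, nothing else in the molecule; no member has more than 10 non-hydrogen atoms.

What is the starting molecule? It is an open chain with no ring anywhere in the drawing, and its hub is C4, a carbon with four substituents and no hydrogen. Which four? C4 carries an amino group, a carboxamide group, the carbon C2 and the carbon C9. What does C2 bear? A methyl group and a double bond to a nitrogen that has one hydrogen, so C2 is the carbon of an imine. And C9? It has two neighbours, C4 and O5, and the drawing gives it a formal negative charge. O5 is double-bonded to C9, holds a hydrogen and carries a formal positive charge, so the two charges cancel and the molecule is neutral overall.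

Which group has to travel? C2 takes its methyl group and its imine nitrogen from C4 to the neighbouring C9. At the saddle point, C2, C4 and C9 form a three-membered ring, with O5 outside it. What is new in the product? C9-C4 is now a double bond, and C4 bears the amino and carboxamide groups on it. C9 now bears C2 and a neutral hydroxyl group, O5.

The geometries come from B3LYP-D3(BJ)/def2-SVP; the barriers, electronic energies in the gas phase, count from the minimum at the reactant end of the path. The barrier of this step: 11.2 kcal/mol at B3LYP-D3(BJ)/def2-SVP; 12.1 kcal/mol at ωB97M-V/def2-TZVP; the move, +0.9 kcal/mol. Over 62 steps of the class, computed alike, that change has a median of +2.4 kcal/mol; its middle eight tenths run from +0.4 kcal/mol to +3.7 kcal/mol: this step lies inside that span. With the median of the class added, the barrier at B3LYP-D3(BJ)/def2-SVP met the one at ωB97M-V/def2-TZVP within 2.0 kcal/mol in eight of ten or more of the counted steps; the same sum and allowance serve for a next step computed alike. Left as it stands, this step's 11.2 kcal/mol at B3LYP-D3(BJ)/def2-SVP lies 0.9 kcal/mol from its barrier at ωB97M-V/def2-TZVP; once the median is added the distance is 1.5 kcal/mol (the sum: 13.6 kcal/mol): within the allowance; here the barrier at B3LYP-D3(BJ)/def2-SVP taken as it is lies nearer than the sum. This step belongs to the 62 steps counted.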